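`C[N-:2][N+:5]#[C:3]c1ccc(F)cc1.C1CC1[C:7]#[CH:1]`

Five atoms make up the ring of reacting atoms at the saddle point, namely N2, N5, C3, C7 and C1, and they come from the two molecules of `C[N-:2][N+:5]#[C:3]c1ccc(F)cc1.C1CC1[C:7]#[CH:1]>>C[n:2]1[n:5][c:3](-c2ccc(F)cc2)[c:7](C2CC2)[cH:1]1`.

The step drawn here, read from left to right, is a 1,3-dipolar cycloaddition of a nitrile imine to an alkyne.

What does each molecule bring to that ring? On the left, N2 carries the methyl group and is bonded to N5, and N5 is bonded to C3, which carries the fluorophenyl ring. In the alkyne, C7 carries the cyclopropyl group and C1 carries the terminal hydrogen.

Which bonds are new? C3-C7 forms and N2-C1 forms. The drawn product is a ring of five atoms with the methyl group on N2, the fluorophenyl ring on C3 and the cyclopropyl group on C7.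

Where do the structures come from? The saddle point and the minima on both sides were optimised at B3LYP-D3(BJ)/def2-SVP in gas phase. Every other level named below is a single point on those geometries. What does going to each of them do to the barrier? How high is the barrier at each one? And what is the reaction energy?

Unless the sentence names something else, read every energy as electronic energy at B3LYP-D3(BJ)/def2-SVP in the gas phase and every barrier as measured from the separated molecules.

The shifts come next, beginning with one functional and another basis set. With B3LYP-D3(BJ)/def2-SVP as the reference, B3LYP-D3(BJ)/def2-TZVP//B3LYP-D3(BJ)/def2-SVP gives a barrier, counted from the separated molecules, that is 2.6 kcal/mol higher, in electronic energy in the gas phase.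

The two remaining levels change both the functional and the basis set. With B3LYP-D3(BJ)/def2-SVP as the reference, M06-2X/6-31G(d)//B3LYP-D3(BJ)/def2-SVP gives a barrier, counted from the separated molecules, that is 2.4 kcal/mol higher, in electronic energy in the gas phase. In the same way, with B3LYP-D3(BJ)/def2-SVP as the reference, ωB97X-D/def2-TZVP//B3LYP-D3(BJ)/def2-SVP gives a barrier, counted from the separated molecules, that is 5.2 kcal/mol higher, in electronic energy in the gas phase.

How high is the barrier itself at each level? Taking the levels in the same order, and beginning with the geometry's own, keeping the structures of the saddle point and of the minima on both sides as B3LYP-D3(BJ)/def2-SVP gave them, the barrier in electronic energy above the separated molecules in the gas phase is 4.9 kcal/mol at B3LYP-D3(BJ)/def2-SVP, 7.5 kcal/mol at B3LYP-D3(BJ)/def2-TZVP, 7.3 kcal/mol at M06-2X/6-31G(d) and 10.1 kcal/mol at ωB97X-D/def2-TZVP.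

What energy separates the molecules on the left from the product? The calculation gives a reaction energy that comes to -110.4 kcal/mol between the separate, relaxed molecules of the two sides, in electronic energy at B3LYP-D3(BJ)/def2-SVP in the gas phase. Changing the basis set alone brings a reaction energy that comes to -101.6 kcal/mol between the separate, relaxed molecules of the two sides, in electronic energy at B3LYP-D3(BJ)/def2-TZVP//B3LYP-D3(BJ)/def2-SVP in the gas phase. Changing both, the next single point yields a reaction energy that comes to -116.1 kcal/mol between the separate, relaxed molecules of the two sides, in electronic energy at M06-2X/6-31G(d)//B3LYP-D3(BJ)/def2-SVP in the gas phase. The remaining single point ends with a reaction energy that comes to -111.4 kcal/mol between the separate, relaxed molecules of the two sides, in electronic energy at ωB97X-D/def2-TZVP//B3LYP-D3(BJ)/def2-SVP in the gas phase.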